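What happens to the bonds in `Cl[C:7]([CH:4]=[CH2:6])=[CH2:2].NC(=O)[CH:1]=[CH2:3]>>NC(=O)[C@H:1]1[CH2:6][CH:4]=[C:7](Cl)[CH2:2][CH2:3]1`, and what does each molecule bring to it?

Start with the two bonds that have to be made: C6-C1 and C2-C3 are new on the product side, and no pair of atoms loses its bond. As drawn, from left to right, this step is a Diels-Alder reaction. Now take the left side one molecule at a time. The diene `[CH2:6]=[CH:4][C:7](=[CH2:2])Cl` is a chain of four carbons, C2, C7, C4 and C6, with double bonds at C7-C2 and C6-C4 and a single bond at C4-C7. Its two ends, C2 and C6, are methylene ends. Chlorine sits on C7, and C4 carries one hydrogen. The dienophile `[CH2:3]=[CH:1]C(N)=O` has its double bond at C1-C3: C3 is a methylene end, and C1 carries one hydrogen and the carbamoyl group. On the right stands `NC(=O)[C@H:1]1[CH2:6][CH:4]=[C:7](Cl)[CH2:2][CH2:3]1`, one molecule with a six-membered ring of C1, C6, C4, C7, C2 and C3. In it, C6-C4 drops to a single bond, C7-C2 drops to a single bond and C1-C3 drops to a single bond, while C4-C7 rises to a double bond. In the ring, C1 is a stereocentre, drawn as one of its two mirror forms.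

Both levels are run on one set of geometries, from B3LYP-D3(BJ)/def2-SVP; the energies are electronic, in the gas phase; a reaction energy is the difference between the separate, relaxed molecules of the two sides. This step's reaction energy reads -46.7 kcal/mol at M06-2X/def2-TZVP and -48.3 kcal/mol at ωB97M-V/def2-TZVP; the shift is -1.6 kcal/mol. Over 4,069 counted steps of this class, the median shift is -2.7 kcal/mol and eight of ten fall between -4.1 kcal/mol and -1.8 kcal/mol; this step is among those counted and lies over that span. On a further step of the class, its reaction energy at M06-2X/def2-TZVP less 2.7 kcal/mol stands for the one at ωB97M-V/def2-TZVP, give or take 1.4 kcal/mol (how far the span above reaches from its median); such a margin covers the move from one level to the other and says nothing of the error left at the second. Worked on this step, -46.7 kcal/mol less 2.7 kcal/mol makes -49.4 kcal/mol; the calculation at ωB97M-V/def2-TZVP has -48.3 kcal/mol; the difference, 1.1 kcal/mol, is inside the margin; a step beyond the span's end nearer the median can still lie inside the margin, which is the span's longer side.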